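Student: Which bonds have to form and which have to break in `C[c:4]1nc[cH:6][n:7][n:1]1.C[C:2]#[C:9]Br>>C[c:4]1nc[cH:6][c:2](C)[c:9]1Br.[N:7]#[N:1]`, and what does the calculation give for this step?

Tutor: Two bonds form, C4-C9 and C6-C2, and two break, C4-N1 and N7-C6. As drawn, from left to right, this step is a Diels-Alder reaction of a triazine or pyridazine with an alkyne in which dinitrogen leaves in the same kinetic step. From the saddle point the path followed at this level leads down to the aromatic ring and dinitrogen and passes the bicyclic adduct's geometry without stopping at a minimum. Now take the molecules one at a time. On the left stands `C[c:4]1nc[cH:6][n:7][n:1]1`, a triazine: a six-membered ring with three nitrogen atoms, among them the adjacent pair N1 and N7. Beside it stands `C[C:2]#[C:9]Br`, an alkyne whose triple bond is C9-C2. On the right stands `C[c:2]1[cH:6]cn[c:4](C)[c:9]1Br`, a pyridine ring with two methyl groups and a bromine atom, and beside it `[N:7]#[N:1]`, dinitrogen. In the triazine, C4 carries a methyl group and C6 carries a hydrogen. In the alkyne, C2 carries a methyl group and C9 carries the bromine atom. The new bond C4-C9 joins the two carbons that carry the triazine's methyl group and the bromine atom. The new bond C6-C2 joins the carbon that carries the hydrogen to the one that carries the alkyne's methyl group. C4-N1 and N7-C6 are the two ring bonds that hold the nitrogen pair in the triazine. On the product side, N1-N7 is the triple bond of dinitrogen, and C9-C2 is a ring bond of the pyridine. Throughout this class two molecules become two others; geometries, harmonic frequencies and energies are all computed at B3LYP-D3(BJ)/def2-SVP in the gas phase; the two reaction energies told here are taken between the separate, relaxed molecules of the two sides, as the product side's energy less the reactant side's. For this step the calculation gives a reaction energy of -101.8 kcal/mol in electronic energy and of -101.3 kcal/mol with zero-point energy: its correction is +0.5 kcal/mol. Zero-point energy is what vibrations hold even at absolute zero: the correction is the product side's zero-point energy less the reactant side's. Over all 2,071 computed steps in which two molecules become two others, whatever their class, none larger than 23 non-hydrogen atoms, around a median of +1.2 kcal/mol, four in five of the corrections lie from -0.2 kcal/mol to +1.8 kcal/mol; for a similar step of a class not counted here: add 1.2 kcal/mol to its electronic reaction energy; margin 1.4 kcal/mol. A step run backwards has the opposite correction, though, so that estimate holds only for steps like those counted. In this one class 156 steps are counted: median correction +1.0 kcal/mol, four fifths of them between +0.6 kcal/mol and +1.4 kcal/mol; this step's own correction lies under that range. For a further step of the class: add 1.0 kcal/mol to its electronic reaction energy to obtain the one with zero-point energy; margin 0.4 kcal/mol, that range's farthest reach from its median; neither margin says how accurate a reaction energy is at this level: each measures the spread of the correction. For this step the coarser estimate is -100.6 kcal/mol, the computed value -101.3 kcal/mol: 0.7 kcal/mol away, inside the coarser rule's margin of 1.4 kcal/mol. By the class's rule the estimate is -101.8 kcal/mol plus 1.0 kcal/mol, or -100.8 kcal/mol: a gap of 0.5 kcal/mol to the computed -101.3 kcal/mol, outside that rule's margin of 0.4 kcal/mol; the nearer estimate is the class's.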